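Study notes on a ring-opening pair: the 4-pyridyl member, `O=[C:1]1[CH:8]=[C:4](c2ccncc2)[C@@H:3]1F>>O=[C:1]=[CH:8]/[C:4](c1ccncc1)=[CH:3]\F`, and the trimethylsilyl member, `C[Si](C)(C)[C:4]1=[CH:8][C:1](=O)[C@@H:3]1F>>C[Si](C)(C)/[C:4]([CH:8]=[C:1]=O)=[CH:3]/F`. One class holds both reactions shown: taken from left to right as drawn, either one is an electrocyclic ring opening of a cyclobutenone to a vinylketene.

The single change between the two is the group on C4: a 4-pyridyl group in the 4-pyridyl member, a trimethylsilyl group in the trimethylsilyl member. Left-hand side of both members: a ketone with a ring of four atoms. That ring runs C1, C8, C4, C3 and closes back on C1; C1 carries the carbonyl oxygen, C3 carries the fluorine and a hydrogen, and C8-C4 is the ring double bond. Right-hand side of both members: an open chain, with the ketene at the C1 end and the fluorinated alkene at the C3 end.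

Bond changes, once for both members. C1-C3 breaks, and the ring is gone with it. C1-C8 rises to a double bond. C4-C3 rises to a double bond. C8-C4 drops to a single bond.

Position of the group: on C4 on both sides, directly on an atom whose bonds change. C4 is an end of C8-C4 and of C4-C3. In the 4-pyridyl member a carbon of the pyridine ring is the atom bonded to C4; in the trimethylsilyl member it is the silicon. C4 is also next to C3, one end of the broken C1-C3 bond.

At neither level is a structure relaxed again: reactants and products stand as optimised at B3LYP-D3(BJ)/def2-SVP; the four reaction energies are electronic energies, computed for the gas phase; both reaction energies are defined alike: the difference between the reactant and the product, each at its lowest located minimum, with the left-hand side subtracted; lower means further towards the negative; at 1.0 kcal/mol or less apart, two reaction energies are too close to call.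

The 4-pyridyl member's reaction energy at M06-2X/def2-TZVP amounts to -3.9 kcal/mol, the trimethylsilyl member's to -7.4 kcal/mol: the trimethylsilyl member is lower in reaction energy by 3.5 kcal/mol.

At ωB97M-V/def2-TZVP the reaction energy of the 4-pyridyl member is -1.3 kcal/mol and that of the trimethylsilyl member -4.3 kcal/mol; the trimethylsilyl member's reaction energy is the lower of the two, by 3.0 kcal/mol.

The difference, the trimethylsilyl member's reaction energy less the 4-pyridyl member's, is itself a reaction energy: that of a formal exchange, the trimethylsilyl member's reaction run forwards and the 4-pyridyl member's run backwards.

Between M06-2X/def2-TZVP and ωB97M-V/def2-TZVP the shifts in reaction energy are +2.6 kcal/mol for the 4-pyridyl member, +3.1 kcal/mol for the trimethylsilyl member; that takes the difference from -3.5 kcal/mol to -3.0 kcal/mol: a change of 0.5 kcal/mol.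

From 307 reactions of this class 350 pairs were formed and counted: signs aside, the median is 2.4 kcal/mol for a reaction energy's shift and 0.3 kcal/mol for a difference's change, and 0.6 kcal/mol bounds the change in eight pairs out of ten; a lower member is named at M06-2X/def2-TZVP in 247 pairs; at ωB97M-V/def2-TZVP that member stays lower in 229, gives way in none, and the call is too close in 18; this pair was itself counted.

If a further pair from the class is to be judged, the difference at M06-2X/def2-TZVP is kept as the estimate at ωB97M-V/def2-TZVP, with 0.6 kcal/mol either way covering eight cases out of ten; in 229 of the 247 ranked pairs the lower member stays the same; for a single reaction energy the median shift is 2.4 kcal/mol, two times the difference's 0.3 kcal/mol or more; the accuracy of either level is not what these counts test.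

The rule, applied to this pair, misses by 0.5 kcal/mol, within the 0.6 kcal/mol allowed; the trimethylsilyl member stays the lower member, at M06-2X/def2-TZVP and at ωB97M-V/def2-TZVP.

How often such an estimate holds was counted on some computed cases of the class; for further cases it may hold less often.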